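The starting molecule, `C[C:7](=O)[C@@:6]1(C)[CH:2]=[CH:1][C:9]([N+](=O)[O-])=[CH:5]1`, is a five-membered carbon ring with two carbon-carbon double bonds. One ring carbon, C6, is saturated and bears two groups: a methyl group and an acetyl group, whose carbonyl carbon is C7. The ring neighbours of C6 are C2 and C5, and each of these carries a hydrogen. C5 is bonded to C9, the ring carbon that bears the nitro group. C2 is bonded to C1, which carries a hydrogen.

The acetyl group can leave C6 for either neighbour, and the fork lies there. One path is the shift towards the group, the group being the nitro group on C9: `C[C:7](=O)[C@@:6]1(C)[CH:2]=[CH:1][C:9]([N+](=O)[O-])=[CH:5]1>>C[C:7](=O)[C@H:5]1[C:6](C)=[CH:2][CH:1]=[C:9]1[N+](=O)[O-]`. On this path C7-C5 forms and C7-C6 breaks. C6-C2 and C9-C1 gain double-bond character, while C5-C9 and C1-C2 drop to single bonds. Its product, `C[C:7](=O)[C@H:5]1[C:6](C)=[CH:2][CH:1]=[C:9]1[N+](=O)[O-]`, has the acetyl group on C5, directly beside the nitro-bearing carbon. The other path is the shift to the remote carbon, C2: `C[C:7](=O)[C@:6]1(C)[CH:2]=[CH:1][C:9]([N+](=O)[O-])=[CH:5]1>>C[C:7](=O)[C@H:2]1[C:6](C)=[CH:5][C:9]([N+](=O)[O-])=[CH:1]1`. This path is drawn from the mirror image of the starting molecule above, but either enantiomer can take either path. Here C7-C2 forms and C7-C6 breaks. C6-C5 and C1-C9 gain double-bond character, while C2-C1 and C9-C5 drop to single bonds. Its product, `C[C:7](=O)[C@@H:2]1[CH:1]=[C:9]([N+](=O)[O-])[CH:5]=[C:6]1C`, has the acetyl group on C2, and C9 is bonded to neither the acetyl group nor its carbon.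

The forecaster reasoned that the acetyl group would have to lean over the ring edge next to the receiving carbon. The forecaster expected that the acetyl group would pass close by the nitro group on its way to C5. Toward C2 the neighbour should be a mere hydrogen on C1. The forecaster judged that the nitro group would act on both transition states about equally, and that the electronic effect should largely cancel. The forecaster thought that the remote product would leave the nitro group unencumbered. The forecaster expected that the shift to the remote carbon would have the lower barrier, and it guessed a figure for the gap between the two paths.

For the energies that now enter, unless the sentence names something else, read every energy as electronic energy at ωB97M-V/def2-TZVP on geometries from B3LYP-D3(BJ)/def2-SVP in the gas phase and every barrier as measured from the reactant at its lowest located minimum. The blind forecast that the shift to the remote carbon path would have the lower barrier does not hold: the barrier in electronic energy above the reactant at its lowest located minimum at ωB97M-V/def2-TZVP//B3LYP-D3(BJ)/def2-SVP in the gas phase on the shift to the remote carbon path, 20.3 kcal/mol, is higher than that on the shift towards the group path, 19.0 kcal/mol. As for the size of the separation, the blind forecast of 2.0 kcal/mol for the gap by which the shift to the remote carbon path would lie below the other, both barriers taken in electronic energy above the reactant at its lowest located minimum at ωB97M-V/def2-TZVP//B3LYP-D3(BJ)/def2-SVP in the gas phase, came out 3.3 kcal/mol too large.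

Each path can now be followed to its transition state. For the bonds in motion, by bond order is meant the Wiberg bond order in the IAO basis, at B3LYP-D3(BJ)/def2-SVP. On the shift towards the group, C7-C5 at the transition state of the shift towards the group path, 1.99 Å, and C7-C6, 1.97 Å, are about the same, and C7-C5 stands at 38% of its change in bond order at the transition state of the shift towards the group path. This saddle point comes with a barrier on the shift towards the group path of 16.2 kcal/mol in electronic energy above the reactant at its lowest located minimum at B3LYP-D3(BJ)/def2-SVP in the gas phase. On the shift to the remote carbon, C7-C2 at the transition state of the shift to the remote carbon path, 1.96 Å, and C7-C6, 1.96 Å, are about the same, and C7-C2 stands at 40% of its change in bond order at the transition state of the shift to the remote carbon path. This saddle point comes with a barrier on the shift to the remote carbon path of 17.5 kcal/mol in electronic energy above the reactant at its lowest located minimum at B3LYP-D3(BJ)/def2-SVP in the gas phase.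

Set side by side, the two paths are about the same in the C7-C6 distance and the share of its change in bond order that C7-C6 has made, all at the transition state. As to position along the path, the transition state is central in both paths.

The shift towards the group path is favoured over the shift to the remote carbon path, of the paths computed, and the barrier in electronic energy above the reactant at its lowest located minimum at ωB97M-V/def2-TZVP//B3LYP-D3(BJ)/def2-SVP in the gas phase of the shift to the remote carbon path lies 1.3 kcal/mol above that of the shift towards the group path.

The paths end at the two products drawn above, and the reaction energy in electronic energy between the reactant and the product, each at its lowest located minimum at ωB97M-V/def2-TZVP//B3LYP-D3(BJ)/def2-SVP in the gas phase on the shift towards the group path, -5.2 kcal/mol, is lower than that on the shift to the remote carbon path, -2.6 kcal/mol.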